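Two molecules meet here, `Cl/[CH:4]=[CH:1]/[CH:2]=[CH2:7]` and `O=C[C:6](F)=[CH2:9]`. The first is a diene, a chain of four carbons running C4, C1, C2, C7. Chlorine stands on C4, and the other end, C7, is a methylene. The second is the dienophile. Its C6 carries both the fluorine and the formyl group, and its C9 is a methylene end.

Which ends can meet? Two bonds form in every path, and the drawn structures allow two pairings. In the ortho pairing C7-C9 and C4-C6 form, as in `Cl/[CH:4]=[CH:1]/[CH:2]=[CH2:7].O=C[C:6](F)=[CH2:9]>>O=C[C@@:6]1(F)[C@H:4](Cl)[CH:1]=[CH:2][CH2:7][CH2:9]1`. In the meta pairing C7-C6 and C4-C9 form, as in `Cl/[CH:4]=[CH:1]/[CH:2]=[CH2:7].O=C[C:6](F)=[CH2:9]>>O=C[C@:6]1(F)[CH2:7][CH:2]=[CH:1][C@@H:4](Cl)[CH2:9]1`. In both pairings C2-C1 rises to a double bond, C7-C2 and C1-C4 drop to single bonds, and C6-C9 drops to a single bond. At the transition state the reacting atoms form a ring of six atoms. Each pairing comes in an exo and an endo form, named by the formyl group: exo ortho leads to `O=C[C@]1(F)CCC=C[C@H]1Cl`, exo meta to `O=C[C@]1(F)CC=C[C@@H](Cl)C1`, endo meta to `O=C[C@@]1(F)CC=C[C@@H](Cl)C1` and endo ortho to `O=C[C@]1(F)CCC=C[C@@H]1Cl`.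

What would one expect from these structures alone? The forecaster reasoned that the formyl group would make the dienophile the electron-poor partner and that the largest coefficient of its accepting orbital would sit on C9. The forecaster thought that the chlorine on C4 would act as a weak donor and that the largest donating coefficient would lie on C7. The forecaster argued that the best orbital match would pair C7 with C9 and C4 with C6, so the ortho paths should sit below the meta paths. Within each pairing the forecaster expected that the endo path would lie below its exo partner, because the carbonyl group should overlap with the diene. The forecaster judged that this endo preference would be a smaller effect than the regiochemical one. The forecaster expected that the barriers would rise in the order endo ortho, exo ortho, endo meta, exo meta.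

The setting, unless another is named: electronic energy, ωB97M-V/def2-TZVP//B3LYP-D3(BJ)/def2-SVP, the gas phase, with a barrier measured from the separated molecules. On the order of the four barriers: the blind forecast that the barriers would rise in the order the endo ortho path, the exo ortho path, the endo meta path and the exo meta path stays open: the calculation does not settle it: in rising order of the barrier in electronic energy above the separated molecules at ωB97M-V/def2-TZVP//B3LYP-D3(BJ)/def2-SVP in the gas phase: the endo ortho path, 17.5 kcal/mol, and the endo meta path, 18.0 kcal/mol, and the exo meta path, 18.1 kcal/mol, and the exo ortho path, 18.2 kcal/mol, about the same.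

How far apart do the two endo paths lie? The barrier in electronic energy above the separated molecules at ωB97M-V/def2-TZVP//B3LYP-D3(BJ)/def2-SVP in the gas phase of the endo ortho path and that of the endo meta path lie 0.5 kcal/mol apart, which counts as about the same. The endo ortho path and the endo meta path lie too close to name a winner. Across the series there is a range of 0.7 kcal/mol between the lowest and the highest value of the barrier in electronic energy above the separated molecules at ωB97M-V/def2-TZVP//B3LYP-D3(BJ)/def2-SVP in the gas phase in the series.

Now the bonds at the four transition states. By bond order is meant the Wiberg bond order in the IAO basis, at B3LYP-D3(BJ)/def2-SVP. The transition state is early in all four paths.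

Two values belong to each structure. C7-C9 has made 49% of its change in bond order at the transition state of the exo ortho path, and C4-C6 has made 18% of its change in bond order. In the meta pairing, C7-C6 has made 25% of its change in bond order at the transition state of the exo meta path, and C4-C9 has made 43% of its change in bond order. For the same pairing, C7-C6 has made 24% of its change in bond order at the transition state of the endo meta path, and C4-C9 has made 43% of its change in bond order. Back in the ortho pairing, C7-C9 has made 49% of its change in bond order at the transition state of the endo ortho path, and C4-C6 has made 16% of its change in bond order.

How evenly do the two new bonds form? In rising order of the synchronicity at the transition state: the endo ortho path, 0.50, and the exo ortho path, 0.54, about the same; the endo meta path, 0.71, and the exo meta path, 0.73, about the same.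

All four products hold a six-membered ring. For the ring closure the calculation finds a reaction energy of -47.7 kcal/mol in electronic energy between the separate, relaxed molecules of the two sides at ωB97M-V/def2-TZVP//B3LYP-D3(BJ)/def2-SVP in the gas phase on the exo ortho path. Next comes a reaction energy of -48.4 kcal/mol in electronic energy between the separate, relaxed molecules of the two sides at ωB97M-V/def2-TZVP//B3LYP-D3(BJ)/def2-SVP in the gas phase on the exo meta path. Then stands a reaction energy of -49.4 kcal/mol in electronic energy between the separate, relaxed molecules of the two sides at ωB97M-V/def2-TZVP//B3LYP-D3(BJ)/def2-SVP in the gas phase on the endo meta path. Beside it stands a reaction energy of -47.2 kcal/mol in electronic energy between the separate, relaxed molecules of the two sides at ωB97M-V/def2-TZVP//B3LYP-D3(BJ)/def2-SVP in the gas phase on the endo ortho path.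

A second set of barriers remains. Computed on the same structures, there is a barrier of 10.1 kcal/mol in electronic energy above the separated molecules at B3LYP-D3(BJ)/def2-SVP in the gas phase on the exo ortho path. Next to it stands a barrier of 11.4 kcal/mol in electronic energy above the separated molecules at B3LYP-D3(BJ)/def2-SVP in the gas phase on the exo meta path. Then comes a barrier of 10.7 kcal/mol in electronic energy above the separated molecules at B3LYP-D3(BJ)/def2-SVP in the gas phase on the endo meta path. Beside these stands a barrier of 9.0 kcal/mol in electronic energy above the separated molecules at B3LYP-D3(BJ)/def2-SVP in the gas phase on the endo ortho path.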